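`C[C:9](C)=[N+:7]=[N-:2].C/[CH:1]=[CH:8]/C>>C[C:9]1(C)[N:7]=[N:2][C@H:8](C)[C@H:1]1C`

`C[C:9](C)=[N+:7]=[N-:2].C/[CH:8]=[CH:1]/CO>>C[C:9]1(C)[N:7]=[N:2][C@@H:8](C)[C@@H:1]1CO`

As drawn, from left to right, either reaction is a 1,3-dipolar cycloaddition of a diazo compound to an alkene.

The methyl member and the hydroxymethyl member use the same diazo compound. Its carbon, C9, carries two methyl groups and is double-bonded to N7, which bears the positive charge as drawn. N7 is double-bonded in turn to the end nitrogen, N2, which bears the negative charge. Each alkene is trans, with a double bond between C1 and C8 and a methyl group on C8. In both members two bonds form, C9-C1 and N2-C8. C9-N7 drops to a single bond, and C1-C8 drops to a single bond.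

The one group that is changed stands on C1. In the methyl member C1 carries a methyl group, which makes the alkene trans-butene. In the hydroxymethyl member C1 carries a hydroxymethyl group, with its oxygen two bonds away from C1. C1 gains a bond to C9, so the changed group sits directly on a reacting atom.

Each product is a five-membered ring of C9, N7, N2, C8 and C1, with a double bond between the two nitrogens. C9 keeps its two methyl groups, C8 its methyl group, and C1 the group that names the member.

Gaps of 1.0 kcal/mol or less are left uncalled; the barriers are given in electronic energy, in the gas phase; for either member a barrier is the height above the separated molecules; both levels use one set of geometries, optimised at B3LYP-D3(BJ)/def2-SVP.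

At B3LYP-D3(BJ)/def2-SVP one finds a barrier of 12.2 kcal/mol for the methyl member and of 10.5 kcal/mol for the hydroxymethyl member; the gap is 1.7 kcal/mol, and the lower barrier is the hydroxymethyl member's.

At ωB97M-V/def2-TZVP, the methyl member has a barrier of 15.3 kcal/mol and the hydroxymethyl member one of 14.1 kcal/mol, a gap of 1.2 kcal/mol with the hydroxymethyl member as the lower.

The barriers move by +3.1 kcal/mol for the methyl member and by +3.6 kcal/mol for the hydroxymethyl member between B3LYP-D3(BJ)/def2-SVP and ωB97M-V/def2-TZVP: the gap (the hydroxymethyl member's barrier less the methyl member's) goes from -1.7 kcal/mol to -1.2 kcal/mol and so moves by 0.5 kcal/mol.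

For the 122 pairs counted in this class, which 139 reactions make up, the sizes of the moves have these medians: 3.6 kcal/mol for a barrier, 0.3 kcal/mol for a gap; for eight of ten gaps the move is 0.6 kcal/mol or less; the order that is called at B3LYP-D3(BJ)/def2-SVP, in 102 pairs, stands at ωB97M-V/def2-TZVP in 99, is turned round in none and is too close to call in 3; this pair is one of those counted.

Where a further pair of the class comes in, the gap at B3LYP-D3(BJ)/def2-SVP carries over to ωB97M-V/def2-TZVP as it is, within 0.6 kcal/mol in eight cases of ten; a barrier by itself moves by 3.6 kcal/mol in the median, at least twice as far as a gap (0.3 kcal/mol); none of these numbers says how accurate either level is.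

This pair's gap moves by 0.5 kcal/mol, within the allowance of 0.6 kcal/mol; and the order stands: the lower barrier is the hydroxymethyl member's at B3LYP-D3(BJ)/def2-SVP and at ωB97M-V/def2-TZVP.

How often such an estimate holds was counted on some computed cases of the class; for further cases it may hold less often.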